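In `O=[N+]([O-])c1ccc(C[C:7]#[CH:4])cc1.C[B:3](Cl)[Cl:8]>>C[B:3](Cl)/[C:7](Cc1ccc([N+](=O)[O-])cc1)=[CH:4]\[Cl:8]` the bonds to be made are C7-B3 and C4-Cl8, and the bond to be broken is B3-Cl8. Boron B3 keeps its methyl group and its other chlorine, and it ends up on the inner alkyne carbon C7, which also carries the methylene group leading to the nitrophenyl ring. Chlorine Cl8 ends up on the terminal carbon C4. The bond C7-C4 is drawn triple in the alkyne and double in the product. As drawn, from left to right, this step is a haloboration of an alkyne, boron and the halogen adding to one side over four centres.

How high does the saddle point of this step lie? Its geometry was found at B3LYP-D3(BJ)/def2-SVP in gas phase, along with the minima on both sides, and each further level is a single point on those geometries. Unless something else is named, barriers are counted from the separated molecules and given in electronic energy, in the gas phase, at B3LYP-D3(BJ)/def2-SVP. For the optimised saddle point the calculation gives a barrier that comes to 16.5 kcal/mol above the separated molecules, in electronic energy at B3LYP-D3(BJ)/def2-SVP in the gas phase.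

What do the single points give for that barrier? The first comes out with a barrier that comes to 25.5 kcal/mol above the separated molecules, in electronic energy at B3LYP/6-31G(d)//B3LYP-D3(BJ)/def2-SVP in the gas phase. A second single point, with a different basis set, yields a barrier that comes to 26.0 kcal/mol above the separated molecules, in electronic energy at B3LYP/def2-SVP//B3LYP-D3(BJ)/def2-SVP in the gas phase. The third brings a different functional and a different basis set, and it yields a barrier that comes to 17.1 kcal/mol above the separated molecules, in electronic energy at PBE0-D3(BJ)/def2-TZVP//B3LYP-D3(BJ)/def2-SVP in the gas phase.

What does the step as a whole release or cost, from the reactants to the product? The optimised minima give a reaction energy of -18.7 kcal/mol between the separate, relaxed molecules of the two sides, in electronic energy at B3LYP-D3(BJ)/def2-SVP in the gas phase. The first single point gives a reaction energy of -12.5 kcal/mol between the separate, relaxed molecules of the two sides, in electronic energy at B3LYP/6-31G(d)//B3LYP-D3(BJ)/def2-SVP in the gas phase. The second gives a reaction energy of -10.5 kcal/mol between the separate, relaxed molecules of the two sides, in electronic energy at B3LYP/def2-SVP//B3LYP-D3(BJ)/def2-SVP in the gas phase. The third gives a reaction energy of -19.3 kcal/mol between the separate, relaxed molecules of the two sides, in electronic energy at PBE0-D3(BJ)/def2-TZVP//B3LYP-D3(BJ)/def2-SVP in the gas phase.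

How far does each single point stand from the barrier of the geometry's own level? For the first of them, with B3LYP-D3(BJ)/def2-SVP as the reference, B3LYP/6-31G(d)//B3LYP-D3(BJ)/def2-SVP gives a barrier, counted from the separated molecules, that is 9.0 kcal/mol higher, in electronic energy in the gas phase. For the second, with B3LYP-D3(BJ)/def2-SVP as the reference, B3LYP/def2-SVP//B3LYP-D3(BJ)/def2-SVP gives a barrier, counted from the separated molecules, that is 9.5 kcal/mol higher, in electronic energy in the gas phase. For the third, with B3LYP-D3(BJ)/def2-SVP as the reference, PBE0-D3(BJ)/def2-TZVP//B3LYP-D3(BJ)/def2-SVP moves the barrier, counted from the separated molecules, by no more than 0.6 kcal/mol, in electronic energy in the gas phase: the two values count as about the same.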